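In `CC(C)O[C@:5]1(C)[CH:2]=[CH:1][O:8]1>>CC(C)O/[C:5](C)=[CH:2]/[CH:1]=[O:8]`, no bond has to be made between atoms unbonded in the reactant, and one bond has to be broken: O8-C5 breaks. O8-C1, C2-C5 and C1-C2 join atoms that stay bonded, and their orders change. As drawn, from left to right, this step is a four-electron ring opening of a 2H-oxete.

The reactant, `CC(C)O[C@:5]1(C)[CH:2]=[CH:1][O:8]1`, is a four-membered ring of C5, C2, C1 and O8, and it carries no formal charge. C1 and C2 are joined by the ring's double bond, and each bears one hydrogen. O8 links C1 to C5 and bears no substituent. C5 is the one saturated ring atom and a stereocentre. Beyond the ring, it bears a methyl group and an isopropoxy group, attached through the oxygen of that group, and with O8 this makes two oxygens on the same carbon.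

The ring is lost with the break at C5. C2-C5 rises to a double bond, O8-C1 rises to a double bond, and C1-C2 drops to a single bond. The methyl group and the isopropoxy group stay on C5 on both sides of the arrow. The product, `CC(C)O/[C:5](C)=[CH:2]/[CH:1]=[O:8]`, is an open chain with an aldehyde end: C1 now bears O8 as its carbonyl oxygen, and C5 is a doubly bonded carbon with no stereocentre left there. As drawn, the isopropoxy oxygen and C1 lie on opposite sides of the new double bond.

Electronic energies in the gas phase, barriers from the reactant at its lowest located minimum; both levels on geometries from B3LYP-D3(BJ)/def2-SVP. Between B3LYP-D3(BJ)/def2-SVP and ωB97M-V/def2-TZVP this step's barrier moves by +3.5 kcal/mol: from 8.6 kcal/mol to 12.1 kcal/mol. The class's own record, 206 steps computed alike: a median move of +3.3 kcal/mol, eight of ten from +2.5 kcal/mol to +4.7 kcal/mol: this step lies inside that span. What to allow for on a next step of this class computed alike: 1.4 kcal/mol around the barrier at B3LYP-D3(BJ)/def2-SVP with the class's median added, as in eight of ten or more of these steps. Tried on this step: 11.9 kcal/mol expected, 12.1 kcal/mol found at ωB97M-V/def2-TZVP: off by 0.2 kcal/mol, inside the allowance.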